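`C[C:1](=[O:8])[CH:5]=[C:7]=[O:2].FC(F)[CH:10]=[O:4]>>C[C:1]1=[CH:5][C:7](=[O:2])[O:4][C@H:10](C(F)F)[O:8]1`

`C[C:1](=[O:8])[CH:5]=[C:7]=[O:2].N#Cc1cccc([CH:10]=[O:4])c1>>C[C:1]1=[CH:5][C:7](=[O:2])[O:4][C@H:10](c2cccc(C#N)c2)[O:8]1`

Each of the two reactions drawn here, read from left to right, is a [4+2] cycloaddition of an alpha-oxoketene with a carbonyl compound to a 1,3-dioxin-4-one.

The ketene partner stays the same in both reactions. Its ketone carbon C1 carries a methyl group and a double bond to O8, and it is joined through C5, a carbon with one hydrogen, to the ketene carbon C7, which carries O2. The other partner in both reactions is an aldehyde, with C10 double-bonded to O4. Two bonds form in each reaction: O8-C10, from the ketone oxygen to the aldehyde carbon, and C7-O4, from the ketene carbon to the aldehyde oxygen. No bond breaks outright. O8-C1, C5-C7 and C10-O4 each drop to a single bond, and C1-C5 rises to a double bond.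

What differs is the one group on C10. In the difluoromethyl member that group is a single carbon bearing two fluorines and one hydrogen. In the 3-cyanophenyl member it is a benzene ring with a cyano group at the meta position relative to C10. The changed group sits directly on C10, and C10 is one end of the new O8-C10 bond.

Each product is a six-membered ring containing two oxygens. In both products, C1 carries the methyl group, C7 carries O2 as a carbonyl oxygen, and C10 holds a hydrogen, the changed group, O4 and O8.

No structure is optimised anew for either level: the geometries are those of B3LYP-D3(BJ)/def2-SVP; both members' barriers are counted from the separated molecules; a gap is called only where it is larger than 1.0 kcal/mol; electronic energy and the gas phase hold for every barrier here.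

At M06-2X/def2-TZVP the barrier is 4.1 kcal/mol for the difluoromethyl member and 5.3 kcal/mol for the 3-cyanophenyl member, a gap of 1.2 kcal/mol with the difluoromethyl member as the lower.

The difluoromethyl member's barrier stands at 2.9 kcal/mol and the 3-cyanophenyl member's at 3.6 kcal/mol at ωB97M-V/def2-TZVP: the two lie 0.7 kcal/mol apart, too close to call.

Set against M06-2X/def2-TZVP, ωB97M-V/def2-TZVP moves the difluoromethyl member's barrier by -1.2 kcal/mol and the 3-cyanophenyl member's by -1.7 kcal/mol; taken as the 3-cyanophenyl member's barrier less the difluoromethyl member's, the gap is +1.2 kcal/mol at M06-2X/def2-TZVP and +0.7 kcal/mol at ωB97M-V/def2-TZVP, a move of 0.5 kcal/mol.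

Over 628 counted pairs, made of 377 reactions of this class, barriers move by 1.3 kcal/mol in the median, gaps by 0.3 kcal/mol, each taken without its sign; in eight of ten pairs the gap moves by 0.6 kcal/mol at most; among the 302 pairs with a called gap at M06-2X/def2-TZVP the order is the same at ωB97M-V/def2-TZVP for 245, the other way round for none and too close to call for 57; this pair is one of those counted.

When a further pair of the class is taken up, take the gap at M06-2X/def2-TZVP as the estimate of the gap at ωB97M-V/def2-TZVP, usually to within 0.6 kcal/mol; the barriers themselves move at least twice as far: 1.3 kcal/mol in the median against 0.3 kcal/mol; the 0.6 kcal/mol comes from the spread of the gaps' moves and holds nothing of the error of either level.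

For this pair the gap's move is 0.5 kcal/mol: within the 0.6 kcal/mol of eight in ten; the order of the two is called at M06-2X/def2-TZVP and too close to call at ωB97M-V/def2-TZVP.

How often such an estimate holds was counted on some computed cases of the class; for further cases it may hold less often.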